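`Cl[C:6]#[N+:7][N-:9]c1ccccc1.CO/[CH:4]=[CH:1]/C`

Five atoms make up the ring in which the bonds change: C6, N7, N9, C1 and C4. Three of them come from one molecule and two from the other. The reaction as drawn is `Cl[C:6]#[N+:7][N-:9]c1ccccc1.CO/[CH:4]=[CH:1]/C>>CO[C@@H:4]1[C:6](Cl)=[N:7][N:9](c2ccccc2)[C@H:1]1C`. As drawn, from left to right, this step is a 1,3-dipolar cycloaddition of a nitrile imine to an alkene.

Read the left-hand side atom by atom. In `Cl[C:6]#[N+:7][N-:9]c1ccccc1` the chain runs from the chlorine through C6 and N7 to N9. C6 carries the chlorine and is joined to N7 by a triple bond. N7 bears a formal positive charge and N9 a formal negative charge, and N9 carries the phenyl ring. In `C/[CH:1]=[CH:4]/OC` the double bond joins C4 and C1. C4 carries the methoxy group and C1 carries the methyl group.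

On the right-hand side the chain and the alkene are closed into one ring of five atoms, with no formal charges left. Two bonds form: C6-C4 and N9-C1. The double bond C4-C1 drops to a single bond. C6-N7 is drawn triple on the left and double on the right. The chlorine remains on C6, the phenyl ring on N9, the methoxy group on C4 and the methyl group on C1.

Here the level is B3LYP-D3(BJ)/def2-SVP in the gas phase, energies are told in electronic energy and a barrier is measured from the complex of the two partners, save where something else is named. Bond orders are Wiberg bond orders in the IAO basis.

Where on the path does the transition state lie? The transition state is reached at 30% of the stretch of the path in which the bonds change. The pairs of atoms to look at are C6 with C4 and N9 with C1. 30% of the way along the stretch of the path in which the bonds change, the electronic energy at B3LYP-D3(BJ)/def2-SVP in the gas phase lies 8.7 kcal/mol above the complex of the two partners; C6-C4 measures 2.32 Å (bond order 0.23), N9-C1 measures 2.50 Å (0.18).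

How high is the barrier of this step? The calculation gives a barrier of 8.7 kcal/mol above the complex of the two partners, in electronic energy at B3LYP-D3(BJ)/def2-SVP in the gas phase. Beside it stands a barrier of 11.9 kcal/mol above the complex of the two partners, in electronic energy at ωB97M-V/def2-TZVP//B3LYP-D3(BJ)/def2-SVP in the gas phase.

Is the transition state early or late? At the transition state the two forming bonds stand, on average, at 21% of their change in bond order; under 40% counts as early and over 60% as late, so it is early; the per cent of the stretch measures something else, the place on the way. Along the path the bonds change in one stage.

Where does the energy stand near the close of the stretch in which the bonds change? For the pairs C6 with C4 and N9 with C1, 96% of the way along the stretch of the path in which the bonds change, the electronic energy at B3LYP-D3(BJ)/def2-SVP in the gas phase lies 34.7 kcal/mol below the complex of the two partners; C6-C4 measures 1.58 Å (bond order 0.93), N9-C1 measures 1.66 Å (0.86). From the point at 96% of that stretch the energy has 24.5 kcal/mol yet to fall to the minimum at the product end of the path. The step has a reaction energy of -59.2 kcal/mol between the minima at the two ends of the path, in electronic energy at B3LYP-D3(BJ)/def2-SVP in the gas phase.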